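In `c1coc([C:7]2=[CH:4][CH2:3][CH2:12][CH:9]=[CH:6]2)c1.[CH2:10]=[CH2:1]>>c1coc(-[c:7]2[cH:6][cH:9][cH:12][cH:3][cH:4]2)c1.[CH3:10][CH3:1]`, which bonds have to be made and which broken, by their atom labels? As drawn, from left to right, this step is a transfer of two hydrogens from a dihydroarene to an alkene, drawn as one step. Two bonds form, H3-C10 and H12-C1, and two break, H3-C3 and C12-H12. H3 leaves C3 and ends on C10, while H12 leaves C12 and ends on C1. The two hydrogens start on neighbouring carbons, C3 and C12, and end on neighbouring carbons, C10 and C1.

Which molecule gives up the hydrogens? It is `[CH:9]1=[CH:6][C:7](c2ccco2)=[CH:4][CH2:3][CH2:12]1`, a six-membered carbon ring. Its two double bonds, C7-C4 and C9-C6, make up one diene. The other two ring atoms, C3 and C12, are saturated neighbours joined by C3-C12. Each of them carries two hydrogens, and one from each moves: H3 from C3, H12 from C12.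

What sits on or next to the reacting atoms? C3 and C12 bear nothing but hydrogens and ring carbons. C3 is bonded to C4 and C12 to C9, and C4 and C9 each carry one hydrogen. The one substituent of the ring is a furan ring, attached at C7 through the furan carbon next to its oxygen. C7 is bonded to C4, which places the furan ring on an atom two bonds from C3. From C12, the way to C7 runs through C9 and C6 and counts three bonds. No bond of the furan ring stands among those that change.

What receives the hydrogens? The partner is `[CH2:10]=[CH2:1]`, ethene, with C10 and C1 joined by a double bond. Each of these two carbons carries two hydrogens and no substituent.

What becomes of the remaining bonds in the same step? C10-C1 drops to a single bond, which gives ethane, `CC`. In the ring, C3-C12, C3-C4 and C12-C9 gain double-bond character, and C9-C6 and C7-C4, double as drawn, become bonds of a benzene ring. The product `[cH:12]1[cH:9][cH:6][c:7](-c2ccco2)[cH:4][cH:3]1` has that benzene ring with the furan ring still on C7, and C3 and C12 keep one hydrogen each.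

Counted from the complex of the two partners, the energies are electronic, at B3LYP-D3(BJ)/def2-SVP in the gas phase; how far a bond has come is measured by the share made of its change in Wiberg bond order from end to end of the path. 26.8 kcal/mol up to the saddle point, -43.6 kcal/mol from end to end of the path. At the saddle point H3-C10 measures 1.45 Å (bond order 0.39), H12-C1 measures 1.49 Å (bond order 0.36), H3-C3 measures 1.31 Å (bond order 0.53) and C12-H12 measures 1.28 Å (bond order 0.57).

On the mean the four forming and breaking bonds have come 40% of their way at the saddle point; the 33 steps of its class computed alike show a median of 40%, eight of ten between 39% and 41%: this step lies at that median. Of these steps the half with a reaction energy of -39.0 kcal/mol or under has its saddle points at a median of 40%, the other half at 41%: within a point of each other: in this class the two halves do not part; this step is of the more downhill half. Its class beside two others computed alike, in the order of their median reaction energies; each gives that median and the median of how far the bonds have come at the saddle points: this step's class, 33 steps: -39.0 kcal/mol, 40%; a Wolff rearrangement, 103 steps: -23.2 kcal/mol, 40%; a [2+2] cycloreversion of a 4-alkylidene beta-lactone to two ketenes, 53 steps: +24.5 kcal/mol, 57%. In this step's class the bonds have come within one point of the class's median in eight of ten or more of the steps: so much to allow for on a next step of the class. This step's barrier is better taken from ωB97M-V/def2-TZVP, which on the same geometries gives 37.0 kcal/mol. At ωB97M-V/def2-TZVP the median reaction energy for the Wolff rearrangement would be about -33 kcal/mol in place of -23.2 kcal/mol.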